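`C[CH:3]=[CH2:4].C=C[CH:8]([NH:1]C)[CH3:2]`

Notes to self on this step. Read the groups off the drawing before anything else. C8 is the busy carbon: it carries the vinyl group, the nitrogen N1 and the methyl carbon C2, and H2 is one of the three hydrogens on C2. N1 holds one hydrogen and a methyl group. In the partner, C3 carries a methyl group and is double-bonded to the terminal carbon C4.

The whole reaction as drawn: `C[CH:3]=[CH2:4].C=C[CH:8]([NH:1]C)[CH3:2]>>C=C[CH:8]=[CH2:2].C[CH:3]([CH3:4])[NH:1]C`. The amine `C=C[CH:8]([CH3:2])[NH:1]C` meets the alkene `[CH2:4]=[CH:3]C`, and the two leave as the diene `C=C[CH:8]=[CH2:2]` and the amine `C[NH:1][CH:3](C)[CH3:4]`. Two bonds form, C4-H2 and C3-N1. Two break, H2-C2 and N1-C8. C8-C2 rises to a double bond and C3-C4 drops to a single bond. H2 ends up on the terminal carbon C4, and N1 ends up on C3, which keeps its methyl group. The new double bond stands next to the vinyl group, so the drawn diene has its two double bonds joined by one single bond. The reacting atoms C3, C4, H2, C2, C8 and N1 form a ring of six atoms at the transition state.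

Next, the expectations from the structures alone. The forecaster reasoned that a strong carbon-nitrogen bond and a carbon-hydrogen bond would have to break in a single passage. It expected no charged intermediate to help pay for that. It expected that cost to set the barrier above the complex of the two partners. It thought that the methyl group on nitrogen should ease the barrier slightly. The forecaster argued that the light hydrogen should move most easily. It expected H2-C2 to change before N1-C8 because heavy-atom shifts should need more reorganization. The forecaster concluded that the path would run in two stages through one saddle point, with the nitrogen migration finishing afterward. The forecaster judged that losses and gains in bonding would roughly balance, so the saddle point should lie near the middle of the path.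

Now to the calculation. Its conventions come in here: barriers are counted from the complex of the two partners; unless something else is named they are given in electronic energy, in the gas phase, at B3LYP-D3(BJ)/def2-SVP. The bond talk needs a convention of its own: the charges are IAO charges and the bond orders are of Wiberg's kind, in the IAO basis.

Where on the path does the saddle point stand? The transition state lies at 48% of the stretch of the path in which the bonds change. The blind forecast that the transition state would be central holds: judged by how far the bond changes have come, the transition state is central.

Around the ring, H2 sits between C2 and C4, and N1 sits between C8 and C3. These four contacts are what to look at. At 48% of the stretch of the path in which the bonds change the electronic energy at B3LYP-D3(BJ)/def2-SVP in the gas phase is 68.3 kcal/mol above the complex of the two partners, with C4-H2 at 1.45 Å (bond order 0.46), C3-N1 at 1.61 Å (0.80), H2-C2 at 1.43 Å (0.47), N1-C8 at 1.60 Å (0.81).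

How high is the top? The climb comes out as a 68.3 kcal/mol barrier in electronic energy above the complex of the two partners at B3LYP-D3(BJ)/def2-SVP in the gas phase. Beside it stands a 70.6 kcal/mol barrier in electronic energy above the complex of the two partners at ωB97M-V/def2-TZVP//B3LYP-D3(BJ)/def2-SVP in the gas phase. The blind forecast of 55.0 kcal/mol for the barrier in electronic energy above the complex of the two partners at B3LYP-D3(BJ)/def2-SVP in the gas phase lies 13.3 kcal/mol under the calculated value.

Then the timing, one side of the ring at a time. For the hydrogen's trip between its two carbons, along the path H2-C2 and C4-H2 change together. On the nitrogen side, C3-N1 reaches half of its change at 30% of the stretch of the path in which the bonds change, and N1-C8 reaches half of its change at 69% of that stretch. Now the sequence across the two sides. The blind forecast that H2-C2 would change before N1-C8 along the path holds: along the path N1-C8 lags behind H2-C2. As for the shape of the path, the forecast that the path would run in two stages does not hold: the path has a single stage.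

Past the saddle point, the same four contacts are worth one more look, near the close of the stretch where the bonds change. At 99% of the stretch of the path in which the bonds change the electronic energy at B3LYP-D3(BJ)/def2-SVP in the gas phase is 26.6 kcal/mol above the complex of the two partners, with C4-H2 at 1.09 Å (bond order 0.93), C3-N1 at 1.46 Å (0.99), H2-C2 at 2.16 Å (0.02), N1-C8 at 2.12 Å (0.17). The point at 99% of that stretch is not the path's end: its energy stands 30.7 kcal/mol above the minimum at the product end of the path. The calculation puts a reaction energy of -4.1 kcal/mol in electronic energy between the minima at the two ends of the path at B3LYP-D3(BJ)/def2-SVP in the gas phase.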